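Let us start with what stands on the board. The reactant is `C[C@H:6]1O[C@H:5]1[C@@:2](C)(N)[OH:1]`: a three-membered ring made of C5, C6 and an oxygen atom. C6 carries a methyl group. C5 carries C2 as a substituent outside the ring, and C2 itself holds a methyl group, an amino group and the hydroxyl oxygen O1. The product is `C[C@H:6]1O[C@@H:5]([OH:1])[C@:2]1(C)N`, a four-membered ring in which C2 sits between C5 and C6, while the hydroxyl group now stands on C5.

Four bonds have to change for that. C2-O1 breaks and C5-C6 breaks. C2-C6 forms and C5-O1 forms. The four reacting atoms, O1, C2, C6 and C5, make up a ring of four atoms at the transition state.

What would we say from the drawing alone? The forecaster reasoned that the lone pair of the amino group could push the hydroxyl group off C2, so that C2-O1 should give way at the outset. It reasoned that C6 would then shift over to the emptied C2, and that the hydroxyl group would close onto C5 only at the end. The forecaster pictured these events as sequential with no minimum between them, so the path should run in two stages through one saddle point. The forecaster argued that separating charge is costly in this medium, and that the shift of the carbon atom should add to the price. It thought the heavy reorganisation would come after the heterolysis, so the saddle point should lie late.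

Now we walk the path itself, and two conventions come first. On the energies: unless something else is named, an energy here is an electronic energy at B3LYP-D3(BJ)/def2-SVP in the gas phase, and a barrier is counted from the minimum at the reactant end of the path. On the bonds: by bond order is meant the Wiberg bond order in the IAO basis.

We stop where the hydroxyl group is on its way off C2 and look at all four contacts. 25% into the stretch of the path in which the bonds change, the electronic energy at B3LYP-D3(BJ)/def2-SVP in the gas phase stands at 56.1 kcal/mol above the minimum at the reactant end of the path; C2-C6 is 2.59 Å long (bond order 0.01), C5-O1 is 2.11 Å long (0.08), C5-C6 is 1.59 Å long (0.85), C2-O1 is 2.07 Å long (0.48).

Where does the top of the hill lie from here? In the calculation, the transition state comes at 43% of the stretch of the path in which the bonds change. Its height comes out as a 77.8 kcal/mol barrier in electronic energy above the minimum at the reactant end of the path at B3LYP-D3(BJ)/def2-SVP in the gas phase. The single point on the same geometry gives an 83.2 kcal/mol barrier in electronic energy above the minimum at the reactant end of the path at ωB97M-V/def2-TZVP//B3LYP-D3(BJ)/def2-SVP in the gas phase. On that height, the blind forecast of 45.0 kcal/mol for the barrier in electronic energy above the minimum at the reactant end of the path at B3LYP-D3(BJ)/def2-SVP in the gas phase was 32.8 kcal/mol too low.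

As for the place of the saddle point, the blind forecast that the transition state would be late does not hold: judged by how far the bond changes have come, the transition state is central.

Next we ask about the two bonds to O1, the one that the oxygen atom gives up and the one that it makes. The forecast that C2-O1 would change before C5-O1 along the path holds: along the path C5-O1 lags behind C2-O1. For the new carbon-carbon bond the computed path adds that along the path C2-O1 changes before C2-C6.

And the form of the path as a whole? The blind forecast that the path would run in two stages does not hold: the path has a single stage.

What remains is the product end, where we look at how the four-membered ring stands around C2 and C6. 97% into the stretch of the path in which the bonds change, the electronic energy at B3LYP-D3(BJ)/def2-SVP in the gas phase stands at 18.8 kcal/mol above the minimum at the reactant end of the path; C2-C6 is 1.93 Å long (bond order 0.75), C5-O1 is 1.38 Å long (1.01), C5-C6 is 2.08 Å long (0.03), C2-O1 is 2.48 Å long (0.04). The forecast that the hydroxyl group would close onto C5 only after the shift of C6 does not hold: here C5-O1 is already made while C2-C6 is still forming.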